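Look with me at the step the forecaster was handed: `C(=O)(C)N[C@@H]1[C@H](O)[C@H](O[C@@H]2O[C@H](CO)[C@H]([C@@H](O)[C@H]2N)O)[C@H](O[C@H]1O[C@H]1[C@@H:8]([C@@H:2]2[C@H]([C@@H]1CO)OC(=N2)NC)[O:9][C:3](C)=[O:7])CO>>C(O)[C@@H]1[C@H]([C@H]([C@@H](N)[C@@H](O1)O[C@H]1[C@H]([C@H]([C@H](O[C@H]2[CH:8]=[C:2]3N=C(NC)O[C@H]3[C@@H]2CO)O[C@@H]1CO)NC(C)=O)O)O)O.[C:3](=[O:9])(C)[OH:7]`. As drawn, the step is a loss of acetic acid from an acetate. What came to mind on seeing those structures? The forecaster pictured a thermal step of one molecule, with O7 reaching across for H2 in a cyclic arrangement.

Before you go further with that thought, read the drawing for yourself. In the reactant, C8 bears the acetate through O9, and its neighbour C2 bears H2 and a ring nitrogen. The carbon ring has five atoms, and a second ring of five atoms is fused to it. Which bonds change? O7-H2 forms, while C8-O9 and C2-H2 break. C3-O7 falls to a single bond and O9-C3 becomes a double bond. C2-C8 rises to a double bond too, and acetic acid leaves the ring system.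

Now go back to the forecaster, who saw no number. How high should such a step be? The forecaster reasoned from simple secondary acetates. What would the groups around the reacting atoms do to that estimate? The nitrogen on C2 should make H2 somewhat more acidic. The new alkene should gain conjugation with the imine-type unit. The forecaster judged that a double bond at the ring-fusion carbon C2 would cost the rigid bicyclic framework much of that help. The ether oxygen on the carbon next to C8 should slightly disfavour the charge at C8. An entropy gain at the saddle point should trim the free energy a little. The forecaster concluded that the competing effects would roughly cancel.

And the bonds at the saddle point? The forecaster expected C8-O9 to be strongly stretched, with cationic character on C8 and negative charge on the departing acetate. H2 would be shared between C2 and O7, and O7-H2 would be partly formed.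

Now for the calculation. The scale is gas-phase free energy (1 atm, 298 K, low modes after Grimme), from the minimum on the reactant side. OrbMol v2 (a neural network potential) gave both energies and geometries. The potential imitates ωB97M-V with def2-TZVPD. A small network taught on like steps at the potential's target DFT level adjusted the electronic energies and left the geometries unchanged. How high is the step? The calculation gives it a 50.5 kcal/mol barrier. The blind guess of 43.0 kcal/mol for the barrier lay 7.5 kcal/mol too low. And the products? Here you have a 7.2 kcal/mol reaction energy from start to end of the path, the products lying together as one complex. The barrier rests on a single starting conformer.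

What does the saddle point look like? Bond orders are of Wiberg's kind, by GFN2-xTB. Take H2 now. The computed structure shows O7-H2 of length 1.32 Å at the saddle point. The forecast of 1.28 Å for O7-H2 proved 0.04 Å too short. The same bond shows an O7-H2 bond order of 0.36. For scale, take O7-H2 at 0.98 Å at the path's product end. On the carbon side of H2 you have C2-H2 measuring 1.09 Å at the path's reactant end and C2-H2 at 1.31 Å at the saddle point, with a C2-H2 bond order of 0.44. What about the acetate's own bonds and the ring bond? They show a C3-O7 bond order of 1.41, an O9-C3 bond order of 1.48 and a C2-C8 bond order of 1.35. That leaves C8-O9, with a C8-O9 bond order of 0.27. And its length? Compare C8-O9 at 1.44 Å at the path's reactant end with a C8-O9 separation of 2.07 Å at the saddle point. The guess of 2.15 Å for C8-O9 turned out 0.08 Å too long. Thermal terms were taken from the potential without the correction.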